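Let us begin with what the forecaster could see: the two structures, the bonds that change, the level, the medium and the question asked. It could see no number of the calculation. We put the same reaction on the board: `CO/[C:3](=[CH:6]/[O:9][C:4](C)=O)[C:5](C)=[O:2]>>CO/[C:3]([CH:6]=[O:9])=[C:5](\C)[O:2][C:4](C)=O`.

The step drawn here, read from left to right, is a 1,5-shift of an acyl group between the two oxygens of an enol ester of a 1,3-dicarbonyl compound.

Let us read the drawing atom by atom, as anyone at this board can. On the left, the acetyl carbon C4 is bonded to O9, and O9 is bonded to C6. C6 is double-bonded to C3, and C3 carries the methoxy group. C3 is also joined to C5, which carries a methyl group and the ketone oxygen O2. So O9, C6, C3, C5 and O2 make a chain with an oxygen at each end, and the acetyl group travels from one end to the other. On the right, C4 is bonded to O2, and O9 is the aldehyde oxygen on C6. O2-C4 forms and O9-C4 breaks. Along the chain the drawing shifts as well: C3-C6 drops to a single bond, C5-C3 rises to a double bond, C6-O9 rises to a double bond, and O2-C5 drops to a single bond.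

Now the forecaster's reasoning, in brief. The forecaster pictured C4 as a partly tetrahedral centre at the transition state, with both carbon-oxygen bonds long and comparable. It expected O2-C4 to be slightly the longer of the two. The forecaster reasoned that an enol ester with a ketone and one with an aldehyde should lie close in energy. It concluded that the transition state should stand near the middle of the path. It expected the methoxy group on C3 to help O2 attack C4. The forecaster reasoned that a neutral oxygen attacking an ester with no catalyst should face a barrier that stays accessible.

We go to the calculation with those items on the board, and we start with the geometry around C4. For the bond that has to break, the optimised reactant structure has O9-C4 at 1.38 Å at the reactant end of the path, and from there the path reaches O9-C4 at 1.78 Å at the transition state. The forecast of 1.88 Å for O9-C4 is 0.10 Å longer than the calculated value and counts as a hit. The incoming bond at O2 comes next, with O2-C4 at 1.72 Å. The forecast of 1.95 Å for O2-C4 is 0.23 Å longer than the calculated value. The same bond ends the path with O2-C4 at 1.38 Å at the product end of the path. Side by side, O9-C4 at the transition state, 1.78 Å, is longer than O2-C4, 1.72 Å. The forecast that O2-C4 would be slightly the longer of the two does not hold.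

How far have the bonds come at the saddle point? Before we answer, a word on the quantities: bond orders are Wiberg bond orders in the IAO basis and charges are IAO charges, at B3LYP-D3(BJ)/def2-SVP. Around the acetyl carbon we find O2-C4 with a bond order of 0.49 at the transition state and O9-C4 with a bond order of 0.43. Along the chain the calculation has C5-C3 with a bond order of 1.28 and C3-C6 with a bond order of 1.36. The two remaining bonds of the chain show C6-O9 with a bond order of 1.40 and O2-C5 with a bond order of 1.39. Back at the acetyl carbon, O2-C4 has made 50% of its change in bond order, and O9-C4 has made 56% of its change in bond order. On average the two forming and breaking bonds stand at 53% of their change in bond order, with a synchronicity of 0.94 at the transition state. The blind forecast that the transition state would be central holds: this is a central transition state. Along the path the bonds change in one stage.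

What do the charges do around the transfer? For the ketone oxygen we set a charge of -0.41 e on O2 at the reactant end of the path beside a charge of -0.37 e on O2 at the transition state. The ester oxygen has a charge of -0.32 e on O9 at the reactant end of the path beside a charge of -0.40 e on O9 at the transition state. At the acetyl carbon we have a charge of 0.54 e on C4 at the reactant end of the path beside a charge of 0.55 e on C4 at the transition state.

That leaves the energy of the step. The level is ωB97X-D/def2-SVP//B3LYP-D3(BJ)/def2-SVP in the gas phase and the energies are given in electronic energy, unless something else is named; a barrier is counted from the minimum at the reactant end of the path. For the overall step we have a reaction energy in electronic energy between the minima at the two ends of the path at ωB97X-D/def2-SVP//B3LYP-D3(BJ)/def2-SVP in the gas phase that comes to 2.0 kcal/mol. And for the climb itself, the calculation has a barrier in electronic energy above the minimum at the reactant end of the path at ωB97X-D/def2-SVP//B3LYP-D3(BJ)/def2-SVP in the gas phase that comes to 21.7 kcal/mol. The blind forecast of 28.0 kcal/mol for the barrier in electronic energy above the minimum at the reactant end of the path at ωB97X-D/def2-SVP//B3LYP-D3(BJ)/def2-SVP in the gas phase lies 6.3 kcal/mol over the calculated value.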